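`CC(C)[C:7](C)=[C:8]=O.FC(F)(F)[CH:5]=[O:6]>>CC(C)[C@:7]1(C)[C:8](=O)[O:6][C@H:5]1C(F)(F)F`

`CO[C:7](C)=[C:8]=O.FC(F)(F)[CH:5]=[O:6]>>CO[C@@:7]1(C)[C:8](=O)[O:6][C@@H:5]1C(F)(F)F`

The pair shown is made of two reactions of a single class: each time, from left to right as drawn, a [2+2] cycloaddition of a ketene with a carbonyl compound to a beta-lactone.

One group separates the two drawings: the isopropyl member has an isopropyl group on C7, joined through its central carbon, where the methoxy member has a methoxy group, joined through its oxygen. On the left-hand side of each reaction stand two separate molecules. One is the ketene, with C7 double-bonded to C8 and C8 double-bonded to its own oxygen; C7 also carries a methyl group and the group that varies. The other is the aldehyde, in which C5 carries one hydrogen and a trifluoromethyl group and is double-bonded to O6. On the right-hand side stands a single molecule, the beta-lactone, with a four-membered ring of C7, C8, O6 and C5. In both members, the right-hand side has two new bonds, C7-C5 and C8-O6. C7-C8 drops to a single bond, and C5-O6 drops to a single bond. The changed group sits directly on C7, an atom whose bonds change. On the left-hand side, that atom is the ketene carbon bonded to C8. On the right-hand side, it is a ring carbon bonded to both C8 and C5.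

Only the level changes; the reaction energies stay electronic and in the gas phase; either member's reaction energy is a difference between the separate, relaxed molecules of the two sides: right-hand side less left-hand side; a difference of 1.0 kcal/mol or less is too close to call; above that, the lower reaction energy is the more negative or less positive one; the same structures, those optimised at B3LYP-D3(BJ)/def2-SVP, are used at both levels.

The isopropyl member's reaction energy at M06-2X/def2-TZVP amounts to -40.4 kcal/mol, the methoxy member's to -46.9 kcal/mol; the difference comes to 6.5 kcal/mol, and the lower value belongs to the methoxy member.

At ωB97M-V/def2-TZVP the isopropyl member shows a reaction energy of -42.2 kcal/mol, the methoxy member one of -48.7 kcal/mol; the two differ by 6.5 kcal/mol, with the methoxy member the lower.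

The difference, the methoxy member's reaction energy less the isopropyl member's, is what a formal exchange would cost or give: the methoxy member's reaction forwards together with the isopropyl member's backwards.

The step from M06-2X/def2-TZVP to ωB97M-V/def2-TZVP changes the reaction energy of the isopropyl member by -1.8 kcal/mol and that of the methoxy member by -1.8 kcal/mol; the difference is -6.5 kcal/mol both times: unchanged to the tenth.

For this class the count runs over 461 pairs, which draw on 357 reactions: this change of level shifts a reaction energy by 1.6 kcal/mol and the difference within a pair by 0.3 kcal/mol, median sizes; in eight pairs out of ten the difference changes by at most 0.5 kcal/mol; a lower member can be named at M06-2X/def2-TZVP in 388 pairs: at ωB97M-V/def2-TZVP the same member is lower in 384, the other in none, and the call is too close in 4; the pairs counted for the class include this pair.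

Given a further pair from this class, the difference at M06-2X/def2-TZVP serves as the estimate at ωB97M-V/def2-TZVP, to within 0.5 kcal/mol eight times out of ten; the ranking is kept in 384 of 388 ranked pairs; for a single reaction energy the median shift is 1.6 kcal/mol: at least twice a difference's 0.3 kcal/mol; the counts compare one setting with the other and give no verdict on either level.

The rule holds exactly here: the difference is the same to the tenth at both settings; the methoxy member stays the lower member, at M06-2X/def2-TZVP and at ωB97M-V/def2-TZVP.

How often such an estimate holds was counted on some computed cases of the class; for further cases it may hold less often.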